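`CC(C)/[CH:9]=[S+:5]/[O-:7].Fc1ccccc1[CH:4]=[CH2:8]`

Two new bonds have to be made here, one from C9 and one from O7, and the double bonds C9-S5 and C4-C8 each drop to a single bond. Look at what you start from. In `CC(C)/[CH:9]=[S+:5]/[O-:7]`, C9 carries the isopropyl group and is joined to S5, and S5 to O7, with a formal positive charge on sulfur and a formal negative charge on oxygen. In `Fc1ccccc1[CH:4]=[CH2:8]`, C4 carries the fluorinated benzene ring and C8 is the methylene end.

So where is the fork? C9 and O7 have to share out C4 and C8, and there are two ways of doing it. In one pairing, C9-C8 and O7-C4 form, and the substituted carbon C4 ends up at oxygen. That is `CC(C)/[CH:9]=[S+:5]/[O-:7].Fc1ccccc1[CH:4]=[CH2:8]>>CC(C)[C@@H:9]1[S:5][O:7][C@@H:4](c2ccccc2F)[CH2:8]1`. In the other pairing, C9-C4 and O7-C8 form, and C4 ends up at carbon. That is `CC(C)/[CH:9]=[S+:5]/[O-:7].Fc1ccccc1[CH:4]=[CH2:8]>>CC(C)[C@H:9]1[S:5][O:7][CH2:8][C@@H:4]1c1ccccc1F`. Each pairing then goes by two names, exo and endo, with the same bonds and a different product. At oxygen you get `CC(C)[C@H]1C[C@H](c2ccccc2F)OS1` from the exo path and `CC(C)[C@H]1C[C@@H](c2ccccc2F)OS1` from the endo path. At carbon you get `CC(C)[C@H]1SOC[C@@H]1c1ccccc1F` from the exo path and `CC(C)[C@@H]1SOC[C@@H]1c1ccccc1F` from the endo path. In all four, the reacting atoms form a ring of five atoms at the transition state.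

What is open? How far has each new bond come at each transition state? How high is each barrier? And where do the four transition states differ?

To follow the bonds you need one definition: by bond order is meant the Wiberg bond order in the IAO basis, by charge the IAO charge, at B3LYP-D3(BJ)/def2-SVP. Start with the exo substituted carbon at oxygen path. C9-C8 has made 45% of its change in bond order at the transition state of the exo substituted carbon at oxygen path, and O7-C4 has made 24% of its change in bond order. How high does that point lie? Unless something else is named, an energy here is an electronic energy at ωB97M-V/def2-TZVP on geometries from B3LYP-D3(BJ)/def2-SVP in the gas phase, and a barrier is counted from the separated molecules. This path has a 17.5 kcal/mol barrier in electronic energy above the separated molecules at ωB97M-V/def2-TZVP//B3LYP-D3(BJ)/def2-SVP in the gas phase on the exo substituted carbon at oxygen path.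

Now the exo substituted carbon at carbon path, with its own pair of new bonds. C9-C4 has made 34% of its change in bond order at the transition state of the exo substituted carbon at carbon path, and O7-C8 has made 42% of its change in bond order. It comes to an 18.5 kcal/mol barrier in electronic energy above the separated molecules at ωB97M-V/def2-TZVP//B3LYP-D3(BJ)/def2-SVP in the gas phase on the exo substituted carbon at carbon path.

Turn to the endo substituted carbon at oxygen path, which forms the same two bonds as the exo one. C9-C8 has made 45% of its change in bond order at the transition state of the endo substituted carbon at oxygen path, and O7-C4 has made 19% of its change in bond order. Here the calculation finds a 15.4 kcal/mol barrier in electronic energy above the separated molecules at ωB97M-V/def2-TZVP//B3LYP-D3(BJ)/def2-SVP in the gas phase on the endo substituted carbon at oxygen path.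

Then comes the endo substituted carbon at carbon path. C9-C4 has made 34% of its change in bond order at the transition state of the endo substituted carbon at carbon path, and O7-C8 has made 43% of its change in bond order. It shows a 16.1 kcal/mol barrier in electronic energy above the separated molecules at ωB97M-V/def2-TZVP//B3LYP-D3(BJ)/def2-SVP in the gas phase on the endo substituted carbon at carbon path.

Now put the four side by side. What do the barriers span? You are looking at a range of 3.1 kcal/mol between the lowest and the highest value of the barrier in electronic energy above the separated molecules at ωB97M-V/def2-TZVP//B3LYP-D3(BJ)/def2-SVP in the gas phase in the series. What about the two endo paths? The barrier in electronic energy above the separated molecules at ωB97M-V/def2-TZVP//B3LYP-D3(BJ)/def2-SVP in the gas phase of the endo substituted carbon at oxygen path and that of the endo substituted carbon at carbon path lie 0.7 kcal/mol apart, which counts as about the same. For a verdict, the endo substituted carbon at oxygen path and the endo substituted carbon at carbon path lie too close to name a winner. Within the pairing at carbon, the barrier in electronic energy above the separated molecules at ωB97M-V/def2-TZVP//B3LYP-D3(BJ)/def2-SVP in the gas phase on the endo substituted carbon at carbon path, 16.1 kcal/mol, is lower than that on the exo substituted carbon at carbon path, 18.5 kcal/mol. Within the pairing at oxygen, from the exo substituted carbon at oxygen path to the endo substituted carbon at oxygen path the barrier in electronic energy above the separated molecules at ωB97M-V/def2-TZVP//B3LYP-D3(BJ)/def2-SVP in the gas phase goes down by 2.1 kcal/mol, from 17.5 kcal/mol to 15.4 kcal/mol.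

Where do the transition states differ? Take one atom at a time. O7 is drawn with a formal negative charge in the starting molecule. What does it carry at each transition state? In rising order of the charge on O7 at the transition state: the endo substituted carbon at oxygen path, -0.75 e, and the exo substituted carbon at oxygen path, -0.74 e, about the same; the exo substituted carbon at carbon path, -0.68 e, and the endo substituted carbon at carbon path, -0.67 e, about the same. And the two carbons on the paths at oxygen? The exo substituted carbon at oxygen path shows a charge of -0.29 e on C8 at the transition state of the exo substituted carbon at oxygen path beside a charge of -0.08 e on C4. The endo substituted carbon at oxygen path shows a charge of -0.28 e on C8 at the transition state of the endo substituted carbon at oxygen path beside a charge of -0.09 e on C4.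

Next, the balance between the new bonds on those same two paths. At the transition state of the exo substituted carbon at oxygen path, O7-C4 is less advanced than C9-C8, and at the transition state of the endo substituted carbon at oxygen path, C9-C8 is further along than O7-C4. Where along the way do the saddle points stand? The transition state is early in all four paths. And the two sides of the reaction? In rising order of the reaction energy in electronic energy between the separate, relaxed molecules of the two sides at ωB97M-V/def2-TZVP//B3LYP-D3(BJ)/def2-SVP in the gas phase: the endo substituted carbon at oxygen path, -36.7 kcal/mol, and the exo substituted carbon at oxygen path, -36.5 kcal/mol, about the same; the exo substituted carbon at carbon path, -35.1 kcal/mol, and the endo substituted carbon at carbon path, -34.6 kcal/mol, about the same.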